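`C/[CH:3]=[CH:2]/C.Fc1cc(F)cc([C:4](=[O:10])[O:1][OH:8])c1`

Start with the alkene: C2 and C3 each carry one methyl group and one hydrogen, and the two methyl groups lie trans across the double bond. On the peracid, O8 carries H8 and is bonded to O1. O1 sits on the carbonyl carbon C4, which also carries O10 and an aryl ring, and that ring has two fluorines, each meta to C4. The step as drawn is `C/[CH:3]=[CH:2]/C.Fc1cc(F)cc([C:4](=[O:10])[O:1][OH:8])c1>>C[C@@H:3]1[C@@H:2](C)[O:8]1.Fc1cc(F)cc([C:4]([OH:10])=[O:1])c1`. As drawn, from left to right, this step is an epoxidation of an alkene by a peracid (the Prilezhaev reaction).

Reading across the arrow, C3-O8, C2-O8 and H8-O10 form, while O8-H8 and O8-O1 break. C3-C2 drops to a single bond, O1-C4 rises to a double bond, and C4-O10 drops to a single bond.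

How high is the climb, and where does it end? The forecaster reasoned that the two methyl groups would make the double bond a better donor toward O8. It reasoned that the two fluorines would pull electron density away and make O8 more electrophilic. Both effects were expected to push the barrier down. The forecaster reasoned that swapping a weak oxygen-oxygen bond and a carbon-carbon pi bond for two carbon-oxygen bonds would make the step strongly exothermic.

What follows is electronic energy at ωB97M-V/def2-TZVP on geometries from B3LYP-D3(BJ)/def2-SVP in the gas phase, with each barrier counted from the separated molecules, wherever nothing else is named. The calculation puts the climb at an 18.5 kcal/mol barrier above the separated molecules, in electronic energy at ωB97M-V/def2-TZVP//B3LYP-D3(BJ)/def2-SVP in the gas phase. The blind forecast of 13.0 kcal/mol for the barrier in electronic energy above the separated molecules at ωB97M-V/def2-TZVP//B3LYP-D3(BJ)/def2-SVP in the gas phase lies 5.5 kcal/mol under the calculated value.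

The same saddle point can be priced in other kinds of energy. Zero-point energy gives an 18.5 kcal/mol barrier above the separated molecules, in electronic energy with zero-point energy at ωB97M-V/def2-TZVP//B3LYP-D3(BJ)/def2-SVP in the gas phase. Enthalpy gives an 18.5 kcal/mol barrier above the separated molecules, in enthalpy at ωB97M-V/def2-TZVP//B3LYP-D3(BJ)/def2-SVP in the gas phase. Free energy brings a 29.1 kcal/mol barrier above the separated molecules, in free energy (harmonic, 1 atm) at ωB97M-V/def2-TZVP//B3LYP-D3(BJ)/def2-SVP in the gas phase.

Grimme's treatment of low modes gives each vibration an entropy between that of a harmonic oscillator and that of a free rotor, closer to the rotor the softer the vibration, and it leaves zero-point energy and enthalpy harmonic. This treatment gives a 30.6 kcal/mol barrier above the separated molecules, in free energy (low modes after Grimme, 1 atm) at ωB97M-V/def2-TZVP//B3LYP-D3(BJ)/def2-SVP in the gas phase. A change of standard state brings a 27.2 kcal/mol barrier above the separated molecules, in free energy (harmonic, 1 M) at ωB97M-V/def2-TZVP//B3LYP-D3(BJ)/def2-SVP in the gas phase. With both changes the figure is a 28.8 kcal/mol barrier above the separated molecules, in free energy (low modes after Grimme, 1 M) at ωB97M-V/def2-TZVP//B3LYP-D3(BJ)/def2-SVP in the gas phase.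

So far the count has started from the separated molecules. A chemist can also start from the complex that the two partners form. That start gives a 23.3 kcal/mol barrier above the complex of the two partners, in electronic energy at ωB97M-V/def2-TZVP//B3LYP-D3(BJ)/def2-SVP in the gas phase. Enthalpy from the same start comes to a 22.1 kcal/mol barrier above the complex of the two partners, in enthalpy at ωB97M-V/def2-TZVP//B3LYP-D3(BJ)/def2-SVP in the gas phase. Free energy from there comes to a 24.8 kcal/mol barrier above the complex of the two partners, in free energy (harmonic, 1 atm) at ωB97M-V/def2-TZVP//B3LYP-D3(BJ)/def2-SVP in the gas phase. The low-mode treatment from there gives a 23.9 kcal/mol barrier above the complex of the two partners, in free energy (low modes after Grimme, 1 atm) at ωB97M-V/def2-TZVP//B3LYP-D3(BJ)/def2-SVP in the gas phase. Counted from the complex of the two partners the barrier in electronic energy at B3LYP-D3(BJ)/def2-SVP in the gas phase is 6.8 kcal/mol higher than counted from the separated molecules. One caution: in a basis of this size each partner borrows the other's basis functions once the two are close, which lowers the complex and the transition state by a few kcal/mol against the separated molecules (basis-set superposition).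

Now for where the step leads. The path has a -61.1 kcal/mol reaction energy between the minima at the two ends of the path, in electronic energy at ωB97M-V/def2-TZVP//B3LYP-D3(BJ)/def2-SVP in the gas phase. The geometry method gives a -61.9 kcal/mol reaction energy between the minima at the two ends of the path, in electronic energy at B3LYP-D3(BJ)/def2-SVP in the gas phase. The two sides have a -53.5 kcal/mol reaction energy between the separate, relaxed molecules of the two sides, in electronic energy at ωB97M-V/def2-TZVP//B3LYP-D3(BJ)/def2-SVP in the gas phase. The blind forecast of -60.0 kcal/mol for the reaction energy in electronic energy between the separate, relaxed molecules of the two sides at ωB97M-V/def2-TZVP//B3LYP-D3(BJ)/def2-SVP in the gas phase lies 6.5 kcal/mol under the calculated value.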